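Keep the drawn reaction in front of you and look at what sits on and next to the reacting atoms: `N#CC[C:8]([CH:4]=[CH2:2])=[N+:5]=[N-:6]>>N#CC[C:8]1=[CH:4][CH2:2][N:6]=[N:5]1`. As drawn, from left to right, this step is a 1,5-electrocyclisation of a vinyldiazo compound to a 3H-pyrazole. What do you see on C8? It carries a cyanomethyl group, the vinyl group through C4, and the diazo group through N5. N5 bears a formal positive charge and the outer atom N6 a formal negative charge. C4 has one hydrogen, and C2 is the methylene end of the vinyl group. Which bond has to form? C2-N6 forms, joining the two ends of the chain. C2-C4 and N5-C8 each drop to a single bond, and C4-C8 rises to a double bond. The product has a five-membered ring of C8, C4, C2, N6 and N5, with both formal charges gone, and C2 now bears N6 beside its two hydrogens. Barriers from the reactant at its lowest located minimum, in electronic energy, in the gas phase, on geometries optimised at B3LYP-D3(BJ)/def2-SVP. The barrier of this step: 25.8 kcal/mol at B3LYP/def2-SVP; 25.5 kcal/mol at B3LYP-D3(BJ)/def2-SVP; the move, -0.3 kcal/mol. In its class the 99 steps computed alike have a median move of -0.3 kcal/mol; between -0.7 kcal/mol and 0.0 kcal/mol fall eight of ten moves: this step lies inside that span. The class's median move, -0.3 kcal/mol, is slight, and the allowance is what counts; take the barrier at B3LYP/def2-SVP of a next step computed alike and add the median of its class; the barrier at B3LYP-D3(BJ)/def2-SVP should lie within 0.4 kcal/mol of that: no fewer than eight of ten counted steps lay within the allowance. Before anything is added, this step's two barriers stand 0.3 kcal/mol apart; the median puts the sum at 25.5 kcal/mol, a distance of 0.0 kcal/mol: within the allowance. This step belongs to the 99 steps counted.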